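Look at the two molecules as drawn: `CC(=O)Oc1ccc([C:1]#[N+:7][S-:8])cc1.CO[CH:6]=[CH2:3]>>CO[C@H:6]1[S:8][N:7]=[C:1](c2ccc(OC(C)=O)cc2)[CH2:3]1`. On the left, C1 carries a benzene ring with an acetate ester group at the para position. C1 is joined to N7, which bears a formal plus charge, and N7 is joined to S8, which bears a formal minus charge. In the partner, C6 carries a methoxy group, and C3 is the methylene end of the double bond.

What must change? Two bonds form: C1-C3 forms and S8-C6 forms, while C1-N7 drops to a double bond and C3-C6 drops to a single bond. The step drawn here, read from left to right, is a 1,3-dipolar cycloaddition of a nitrile sulfide to an alkene.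

How high is the barrier of this step? And does the word barrier name one number, or several? Does the figure stay put when you change the kind of energy? Does it stay put when you change the level of theory on the same geometries?

Start with the convention. What follows is electronic energy at ωB97M-V/def2-TZVP on geometries from B3LYP-D3(BJ)/def2-SVP in the gas phase wherever nothing else is named, with each barrier counted from the separated molecules. For this saddle point the calculation arrives at a 9.3 kcal/mol barrier in electronic energy above the separated molecules at ωB97M-V/def2-TZVP//B3LYP-D3(BJ)/def2-SVP in the gas phase.

Now walk through the kinds of energy. Add the zero-point energy and you have a 9.8 kcal/mol barrier in electronic energy with zero-point energy above the separated molecules at ωB97M-V/def2-TZVP//B3LYP-D3(BJ)/def2-SVP in the gas phase. What is the enthalpy of activation? It is the heat taken up at constant pressure in reaching the saddle point from the reactants. Here the step has a 9.6 kcal/mol barrier in enthalpy above the separated molecules at ωB97M-V/def2-TZVP//B3LYP-D3(BJ)/def2-SVP in the gas phase.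

Free energy comes next, with every mode harmonic: you read a 21.8 kcal/mol barrier in free energy (harmonic, 1 atm) above the separated molecules at ωB97M-V/def2-TZVP//B3LYP-D3(BJ)/def2-SVP in the gas phase. Change the standard state and you read a 19.9 kcal/mol barrier in free energy (harmonic, 1 M) above the separated molecules at ωB97M-V/def2-TZVP//B3LYP-D3(BJ)/def2-SVP in the gas phase. What about the low modes? Treated after Grimme, they give a 22.6 kcal/mol barrier in free energy (low modes after Grimme, 1 atm) above the separated molecules at ωB97M-V/def2-TZVP//B3LYP-D3(BJ)/def2-SVP in the gas phase. Change the standard state once more and you arrive at a 20.8 kcal/mol barrier in free energy (low modes after Grimme, 1 M) above the separated molecules at ωB97M-V/def2-TZVP//B3LYP-D3(BJ)/def2-SVP in the gas phase. The same comparison can be made at the level of the geometry itself: going from electronic energy to free energy (low modes after Grimme, 1 M) at B3LYP-D3(BJ)/def2-SVP in the gas phase raises the barrier, counted from the separated molecules, by 11.5 kcal/mol.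

Now leave the kind of energy alone and swap the level. What does each level give? With the saddle point and the minima on both sides kept as optimised at B3LYP-D3(BJ)/def2-SVP, the barrier in electronic energy above the separated molecules in the gas phase comes to 3.9 kcal/mol at B3LYP-D3(BJ)/def2-SVP, 10.6 kcal/mol at M06-2X/def2-TZVP, 3.6 kcal/mol at PBE0-D3(BJ)/def2-SVP, 9.7 kcal/mol at ωB97X-D/6-311+G(d,p) and 9.3 kcal/mol at ωB97M-V/def2-TZVP. Take each one against the level of the geometry. Here is the first: going from B3LYP-D3(BJ)/def2-SVP to M06-2X/def2-TZVP//B3LYP-D3(BJ)/def2-SVP, in electronic energy in the gas phase, raises the barrier, counted from the separated molecules, by 6.7 kcal/mol. Then, going from B3LYP-D3(BJ)/def2-SVP to ωB97X-D/6-311+G(d,p)//B3LYP-D3(BJ)/def2-SVP, in electronic energy in the gas phase, raises the barrier, counted from the separated molecules, by 5.8 kcal/mol. Lastly, going from B3LYP-D3(BJ)/def2-SVP to PBE0-D3(BJ)/def2-SVP//B3LYP-D3(BJ)/def2-SVP, in electronic energy in the gas phase, moves the barrier, counted from the separated molecules, by 0.3 kcal/mol, which counts as about the same.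

Where does the step lead? The path shows a -34.8 kcal/mol reaction energy in electronic energy between the minima at the two ends of the path at B3LYP-D3(BJ)/def2-SVP in the gas phase. The step has a -44.8 kcal/mol reaction energy in electronic energy between the minima at the two ends of the path at ωB97M-V/def2-TZVP//B3LYP-D3(BJ)/def2-SVP in the gas phase.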